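`CC(Cl)=[C:9]=[O:5].O=[C:6]=[CH:7]Br`

On the carbon next to C9 sit a methyl group and a chlorine atom; on C7 sit a bromine atom and a hydrogen. Those are all the substituents in this step, and each of the two molecules carries them at the carbon end of a chain of three atoms, carbon, carbon, oxygen, joined by two double bonds. The reaction as drawn is `CC(Cl)=[C:9]=[O:5].O=[C:6]=[CH:7]Br>>C/C(Cl)=[C:9]1\[O:5][C:6](=O)[C@H:7]1Br`. Both partners are ketenes. In `CC(Cl)=[C:9]=[O:5]`, C9 is the central carbon, double-bonded to O5 on one side and to the carbon bearing methyl and chlorine on the other. In `O=[C:6]=[CH:7]Br`, C6 is the central carbon, double-bonded to C7 and to an oxygen that carries no label.

The product `C/C(Cl)=[C:9]1\[O:5][C:6](=O)[C@H:7]1Br` holds a four-membered ring, which runs C9, O5, C6, C7 and back to C9. Each ketene contributes two ring atoms: C9 and O5 from one, C6 and C7 from the other. C7-C9 is a new bond and C6-O5 is a new bond, so two bonds form, one carbon-carbon and one carbon-oxygen. C7-C6 drops to a single bond, and C9-O5 drops to a single bond. No bond breaks outright. The double bond from C9 to the carbon bearing methyl and chlorine remains, now standing outside the ring. The unlabelled oxygen on C6 remains a carbonyl oxygen, so C6 and O5 make up an ester linkage inside the ring, and the product is a four-membered lactone. C7 now bears four different groups, namely bromine, hydrogen, C6 and C9, and the product is drawn with one configuration there and one geometry at the outer double bond. The drawings state which bonds change; the height of the barrier to that change is the question that remains.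

No structure was relaxed in a solvent: each number there rests on single points at the gas-phase geometries and is set against the gas phase; energies are electronic, at B3LYP-D3(BJ)/def2-SVP, the barrier counted from the complex of the two partners; 0.5 kcal/mol or less counts as about the same. The calculation gives a barrier of 19.6 kcal/mol in the gas phase for this step. The conductor-like model lowers the barrier by 2.3 kcal/mol in acetonitrile and lowers it by 1.3 kcal/mol in toluene. SMD lowers the barrier by 2.4 kcal/mol in acetonitrile and lowers it by 1.4 kcal/mol in toluene. The conductor-like model and SMD lie within 0.5 kcal/mol of each other in the barrier, for each solvent. By charge is meant the IAO charge. The labelled atoms are C9 and O5, the central carbon and the oxygen of the chlorinated ketene, and C6 and C7, the central carbon and the bromine-bearing carbon of the other ketene; at them C7-C9 and C6-O5 form, C7-C6 drops to a single bond and C9-O5 drops to a single bond. At the transition state the labelled atoms bear about as much charge, signs aside, as at the reactant end of the path. In every 100 steps computed alike whose labelled atoms bear about as much charge, signs aside, at the transition state, acetonitrile in the conductor-like model lowers the barrier in 51, raises it in 16 and leaves it about the same in 33: this step belongs to the 51 with the lower barrier; in SMD acetonitrile lowers this step's barrier.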